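The reaction as drawn is `COC(=O)[C@:8]12C[C@](C)(C(F)(F)F)[C@H:2]([CH:1]=[CH:4]1)[O:6][C:5]2=O>>COC(=O)[C:8]1=[CH:4][CH:1]=[CH:2][C@@](C)(C(F)(F)F)C1.O=[C:5]=[O:6]`.

As drawn, from left to right, this step is a retro-Diels-Alder loss of carbon dioxide from the bicyclic adduct of a 2-pyrone and an alkene.

C8 is a quaternary bridgehead: it carries the methyl ester group and is bonded to C5, to C4 and to a ring methylene group. The other bridgehead, C2, carries one hydrogen and is bonded to O6, to C1 and to a quaternary ring carbon that bears a methyl group and a trifluoromethyl group. That quaternary carbon and the methylene group make up one two-atom bridge between C8 and C2. C4 and C1, each with one hydrogen and joined by a double bond, make up a second. The third is the lactone bridge, in which C5 carries a carbonyl oxygen and is singly bonded to O6.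

Two bonds break, C8-C5 and C2-O6, and both belong to the lactone bridge. That bridge becomes carbon dioxide as O6-C5 rises to a double bond. In the ring of six carbon atoms that remains, C8-C4 rises to a double bond, C1-C2 rises to a double bond, and C4-C1 drops to a single bond. The new diene runs from C8 to C2, with the ester group on its C8 end and the carbon bearing the methyl and trifluoromethyl groups attached at its C2 end.

The two barriers are taken from the reactant at its lowest located minimum; one level serves throughout, B3LYP-D3(BJ)/def2-SVP in the gas phase, for geometries and harmonic frequencies too; in this class one molecule passes through the saddle point. The energy that vibrations keep at absolute zero, the zero-point energy, differs between starting point and saddle point: that difference is added to the electronic barrier. This step's barrier: 29.6 kcal/mol in electronic energy, 27.3 kcal/mol with zero-point energy; the correction is -2.3 kcal/mol. -2.6 kcal/mol is the median correction over 413 of the class's steps, and -2.7 kcal/mol to -2.4 kcal/mol holds four in five of them; the step told here lies over that range. The rule to carry over: electronic barrier less 2.6 kcal/mol gives the barrier with zero-point energy, within 0.2 kcal/mol for at least four in five counted steps. Applied here the rule yields 27.0 kcal/mol, the calculation 27.3 kcal/mol; that leaves 0.3 kcal/mol, which is outside the margin.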